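`Fc1cccc([C:9]2=[CH:5][CH:8]=[CH:4][CH2:6][S:3]2)c1`

A: The six-membered ring holds S3 between two carbons: C9, which carries the meta-fluorophenyl group, and C6, a saturated methylene. The step as drawn is `Fc1cccc([C:9]2=[CH:5][CH:8]=[CH:4][CH2:6][S:3]2)c1>>Fc1cccc([C:9](/[CH:5]=[CH:8]\[CH:4]=[CH2:6])=[S:3])c1`.

B: Which bonds change in the drawing?

A: S3-C6 breaks. S3-C9, C4-C6 and C5-C8 each rise to a double bond. C5-C9 and C4-C8 each drop to a single bond. The step drawn here, read from left to right, is a six-electron ring opening of a 2H-thiopyran, in which the bond from sulfur to the saturated ring carbon breaks, to an open-chain thiocarbonyl compound with a cis middle double bond.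

B: What would one expect from the structures alone?

A: The forecaster reasoned that the new carbon-sulfur pi bond would be weak beside a carbon-carbon pi bond. It expected the open product to lie above the ring, so the step should be uphill. The barrier should stand above the reaction energy, since S3-C6 would have to stretch before the new pi bond was well developed.

B: How high is the barrier, then?

A: What follows is electronic energy at ωB97M-V/def2-TZVP on geometries from B3LYP-D3(BJ)/def2-SVP in the gas phase, with each barrier counted from the reactant at its lowest located minimum, wherever nothing else is named. The calculation finds a 33.8 kcal/mol barrier in electronic energy above the reactant at its lowest located minimum at ωB97M-V/def2-TZVP//B3LYP-D3(BJ)/def2-SVP in the gas phase. The blind forecast of 31.0 kcal/mol for the barrier in electronic energy above the reactant at its lowest located minimum at ωB97M-V/def2-TZVP//B3LYP-D3(BJ)/def2-SVP in the gas phase turned out 2.8 kcal/mol too low.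

B: What does the zero-point term do to that?

A: That kind of energy gives a 32.5 kcal/mol barrier in electronic energy with zero-point energy above the reactant at its lowest located minimum at ωB97M-V/def2-TZVP//B3LYP-D3(BJ)/def2-SVP in the gas phase. Enthalpy comes next, with a 32.5 kcal/mol barrier in enthalpy above the reactant at its lowest located minimum at ωB97M-V/def2-TZVP//B3LYP-D3(BJ)/def2-SVP in the gas phase.

B: And free energy?

A: The free energy of activation is the free-energy gap between the saddle point and the reactant, the quantity on which a rate depends. The harmonic treatment gives a 32.3 kcal/mol barrier in free energy (harmonic, 1 atm) above the reactant at its lowest located minimum at ωB97M-V/def2-TZVP//B3LYP-D3(BJ)/def2-SVP in the gas phase. At the other standard state the calculation has a 32.3 kcal/mol barrier in free energy (harmonic, 1 M) above the reactant at its lowest located minimum at ωB97M-V/def2-TZVP//B3LYP-D3(BJ)/def2-SVP in the gas phase. With low modes treated after Grimme, the computed value is a 32.4 kcal/mol barrier in free energy (low modes after Grimme, 1 atm) above the reactant at its lowest located minimum at ωB97M-V/def2-TZVP//B3LYP-D3(BJ)/def2-SVP in the gas phase. The same treatment at the other standard state gives a 32.4 kcal/mol barrier in free energy (low modes after Grimme, 1 M) above the reactant at its lowest located minimum at ωB97M-V/def2-TZVP//B3LYP-D3(BJ)/def2-SVP in the gas phase.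

B: Same geometries, other functionals?

A: With the saddle point and the minima on both sides kept as optimised at B3LYP-D3(BJ)/def2-SVP, the barrier in electronic energy above the reactant at its lowest located minimum in the gas phase comes to 26.7 kcal/mol at B3LYP-D3(BJ)/def2-SVP, 27.0 kcal/mol at B3LYP-D3(BJ)/def2-TZVP, 31.6 kcal/mol at ωB97X-D/6-311+G(d,p) and 33.8 kcal/mol at ωB97M-V/def2-TZVP.

B: Counted against the level of the geometries?

A: From B3LYP-D3(BJ)/def2-SVP to B3LYP-D3(BJ)/def2-TZVP//B3LYP-D3(BJ)/def2-SVP the barrier, counted from the reactant at its lowest located minimum, moves by 0.3 kcal/mol: the two values count as about the same; both barriers are in electronic energy in the gas phase. In turn, from B3LYP-D3(BJ)/def2-SVP to ωB97X-D/6-311+G(d,p)//B3LYP-D3(BJ)/def2-SVP the barrier, counted from the reactant at its lowest located minimum, rises by 4.9 kcal/mol; both barriers are in electronic energy in the gas phase.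

B: What about a continuum solvent?

A: Two solvents, two models each. The barrier, counted from the reactant at its lowest located minimum, moves by 0.4 kcal/mol on the way from the gas phase into a conductor-like polarizable continuum model of acetonitrile, at B3LYP-D3(BJ)/def2-SVP, in electronic energy: the two values count as about the same. Next, the barrier, counted from the reactant at its lowest located minimum, moves by 0.1 kcal/mol on the way from the gas phase into the SMD (solvation model based on density) continuum model of acetonitrile, at B3LYP-D3(BJ)/def2-SVP, in electronic energy: the two values count as about the same.

B: The other solvent?

A: The barrier, counted from the reactant at its lowest located minimum, moves by 0.2 kcal/mol on the way from the gas phase into a conductor-like polarizable continuum model of toluene, at B3LYP-D3(BJ)/def2-SVP, in electronic energy: the two values count as about the same. Next, the barrier, counted from the reactant at its lowest located minimum, moves by 0.0 kcal/mol on the way from the gas phase into the SMD (solvation model based on density) continuum model of toluene, at B3LYP-D3(BJ)/def2-SVP, in electronic energy: the two values count as about the same.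

B: Where does the step lead?

A: The blind forecast of 11.0 kcal/mol for the reaction energy in electronic energy between the reactant and the product, each at its lowest located minimum at ωB97M-V/def2-TZVP//B3LYP-D3(BJ)/def2-SVP in the gas phase turned out 10.1 kcal/mol too low. The step comes to a reaction energy of 21.1 kcal/mol in electronic energy between the reactant and the product, each at its lowest located minimum at ωB97M-V/def2-TZVP//B3LYP-D3(BJ)/def2-SVP in the gas phase. The path itself shows a reaction energy of 26.5 kcal/mol in electronic energy between the minima at the two ends of the path at ωB97M-V/def2-TZVP//B3LYP-D3(BJ)/def2-SVP in the gas phase. The same path also carries a reaction energy of 21.4 kcal/mol in electronic energy between the minima at the two ends of the path at B3LYP-D3(BJ)/def2-SVP in the gas phase.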